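Six atoms make up the ring in which the bonds change, and the reaction as drawn contains them all: `C/[CH:6]=[CH:3]/[CH:5]=[CH:4]/Cl.C1CC([CH:2]=[O:7])C1>>C[C@@H:6]1[CH:3]=[CH:5][C@H:4](Cl)[C@H:2](C2CCC2)[O:7]1`. As drawn, from left to right, this step is a hetero-Diels-Alder reaction of a diene with a heterodienophile. The ring of reacting atoms runs C2, O7, C6, C3, C5, C4 and back to C2. The carbon chain carries a methyl group on C6 and a chlorine on C4, and the carbonyl carbon C2 bears the cyclobutyl group. Two bonds form, C4-C2 and C6-O7. C2-O7 drops to a single bond, C4-C5 drops to a single bond, C3-C6 drops to a single bond, and C5-C3 rises to a double bond. The transition state is endo, with cyclobutyl as the reference group.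

How high is the barrier of this step, and what does that number count? From which zero, in which kind of energy, at which level and in which medium is it quoted? Throughout, what follows is electronic energy at ωB97M-V/def2-TZVP on geometries from B3LYP-D3(BJ)/def2-SVP in the gas phase, with each barrier counted from the separated molecules, wherever nothing else is named. On that convention the saddle point presents a barrier of 21.9 kcal/mol in electronic energy above the separated molecules at ωB97M-V/def2-TZVP//B3LYP-D3(BJ)/def2-SVP in the gas phase.

The next kind of energy brings a barrier of 24.0 kcal/mol in electronic energy with zero-point energy above the separated molecules at ωB97M-V/def2-TZVP//B3LYP-D3(BJ)/def2-SVP in the gas phase. The enthalpy of activation is the enthalpy of the transition state minus the enthalpy of the reactants. For this step the calculation arrives at a barrier of 23.0 kcal/mol in enthalpy above the separated molecules at ωB97M-V/def2-TZVP//B3LYP-D3(BJ)/def2-SVP in the gas phase. Free energy comes next, and with harmonic modes the saddle point carries a barrier of 37.9 kcal/mol in free energy (harmonic, 1 atm) above the separated molecules at ωB97M-V/def2-TZVP//B3LYP-D3(BJ)/def2-SVP in the gas phase. The treatment of the low modes brings a barrier of 38.3 kcal/mol in free energy (low modes after Grimme, 1 atm) above the separated molecules at ωB97M-V/def2-TZVP//B3LYP-D3(BJ)/def2-SVP in the gas phase. A change of standard state gives a barrier of 36.0 kcal/mol in free energy (harmonic, 1 M) above the separated molecules at ωB97M-V/def2-TZVP//B3LYP-D3(BJ)/def2-SVP in the gas phase and a barrier of 36.4 kcal/mol in free energy (low modes after Grimme, 1 M) above the separated molecules at ωB97M-V/def2-TZVP//B3LYP-D3(BJ)/def2-SVP in the gas phase.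

The same question can be put to the level of theory, with every structure left in place. Keeping the structures of the saddle point and of the minima on both sides as B3LYP-D3(BJ)/def2-SVP gave them, the barrier in electronic energy above the separated molecules in the gas phase is 16.5 kcal/mol at B3LYP-D3(BJ)/def2-SVP, 27.2 kcal/mol at B3LYP/6-31G(d), 22.5 kcal/mol at M06-2X/def2-TZVP, 24.4 kcal/mol at ωB97X-D/def2-TZVP and 21.9 kcal/mol at ωB97M-V/def2-TZVP. Three shifts state each departure from the level of the geometries. With B3LYP-D3(BJ)/def2-SVP as the reference, B3LYP/6-31G(d)//B3LYP-D3(BJ)/def2-SVP gives a barrier, counted from the separated molecules, that is 10.7 kcal/mol higher, in electronic energy in the gas phase. Likewise, with B3LYP-D3(BJ)/def2-SVP as the reference, M06-2X/def2-TZVP//B3LYP-D3(BJ)/def2-SVP gives a barrier, counted from the separated molecules, that is 6.0 kcal/mol higher, in electronic energy in the gas phase. In the same way, with B3LYP-D3(BJ)/def2-SVP as the reference, ωB97X-D/def2-TZVP//B3LYP-D3(BJ)/def2-SVP gives a barrier, counted from the separated molecules, that is 7.9 kcal/mol higher, in electronic energy in the gas phase.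

Solvent comes last. For acetonitrile, at B3LYP-D3(BJ)/def2-SVP, in electronic energy, a conductor-like polarizable continuum model of acetonitrile in place of the gas phase raises the barrier, counted from the separated molecules, by 1.9 kcal/mol. Likewise, at B3LYP-D3(BJ)/def2-SVP, in electronic energy, the SMD (solvation model based on density) continuum model of acetonitrile in place of the gas phase raises the barrier, counted from the separated molecules, by 2.0 kcal/mol. For toluene, at B3LYP-D3(BJ)/def2-SVP, in electronic energy, the SMD (solvation model based on density) continuum model of toluene in place of the gas phase raises the barrier, counted from the separated molecules, by 1.7 kcal/mol.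

Where does the step lead? The path ends at the product `C[C@@H:6]1[CH:3]=[CH:5][C@H:4](Cl)[C@H:2](C2CCC2)[O:7]1`, a six-membered ring holding O7, with the chlorine on C4 and the cyclobutyl group on C2. The step has a -16.1 kcal/mol reaction energy in electronic energy between the minima at the two ends of the path at B3LYP-D3(BJ)/def2-SVP in the gas phase. It also has a -18.3 kcal/mol reaction energy in electronic energy between the minima at the two ends of the path at ωB97M-V/def2-TZVP//B3LYP-D3(BJ)/def2-SVP in the gas phase.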